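`Fc1ccc([C:5]#[N+:4][CH2-:1])cc1.COC(=O)C[C:3]#[CH:8]>>COC(=O)C[C:3]1=[CH:8][CH2:1][N:4]=[C:5]1c1ccc(F)cc1`

`[CH:5]#[N+:4][CH2-:1].COC(=O)C[C:3]#[CH:8]>>COC(=O)C[C:3]1=[CH:8][CH2:1][N:4]=[CH:5]1`

One class holds both reactions shown: taken from left to right as drawn, either one is a 1,3-dipolar cycloaddition of a nitrile ylide to an alkyne.

The alkyne is the same in the 4-fluorophenyl member and the hydrogen member: its terminal carbon C8 carries a hydrogen atom, and its inner carbon C3 carries a methylene group linked to the methyl ester group. The left-hand side of each reaction holds this alkyne and a nitrile ylide, a chain of the three atoms C5, N4 and C1, in which N4 bears a positive formal charge, C1 is a methylene carbon with a negative formal charge, and C5 is triple-bonded to N4. The right-hand side of each reaction holds one neutral molecule with a five-membered ring of C3, C8, C1, N4 and C5. Two bonds are new on that side, in both members: C5-C3 forms and C1-C8 forms. C3-C8, a triple bond on the left-hand side, is a double bond in the ring. The carbon-nitrogen triple bond of the ylide is also a double bond in the ring, and the two formal charges are gone. The one group that is changed stands on C5. In the 4-fluorophenyl member, C5 carries a phenyl ring with a fluorine atom at the end opposite C5; in the hydrogen member, C5 carries a hydrogen atom. On the left-hand side, that group is bonded directly to C5, the ylide carbon triple-bonded to N4. On the right-hand side, it is bonded directly to the same atom, now the ring carbon joined to C3 and double-bonded to N4. On both sides, then, the group stands on an atom whose bonds change.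

The four reaction energies are electronic energies, computed for the gas phase; the structures of reactants and products were optimised once, at B3LYP-D3(BJ)/def2-SVP, and both levels use them; which member has the lower, that is the more negative, reaction energy is said only for differences above 1.0 kcal/mol; for both members the reaction energy is taken between the separate, relaxed molecules of the two sides, right-hand side less left-hand side.

For the reaction energy at B3LYP/def2-SVP the calculation returns -83.8 kcal/mol for the 4-fluorophenyl member and -88.6 kcal/mol for the hydrogen member: a difference of 4.8 kcal/mol, and the hydrogen member lies lower.

The reaction energies at B3LYP-D3(BJ)/def2-SVP are -94.0 kcal/mol (the 4-fluorophenyl member) and -94.0 kcal/mol (the hydrogen member): to the tenth the two values agree, too close to call.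

The hydrogen member's reaction energy less the 4-fluorophenyl member's equals the energy of an exchange on paper, in which the hydrogen member's reaction runs forwards and the 4-fluorophenyl member's backwards.

Between B3LYP/def2-SVP and B3LYP-D3(BJ)/def2-SVP the shifts in reaction energy are -10.2 kcal/mol for the 4-fluorophenyl member, -5.4 kcal/mol for the hydrogen member; the difference was -4.8 kcal/mol and becomes 0.0 kcal/mol: a change of 4.8 kcal/mol.

For this class the count runs over 330 pairs, which draw on 305 reactions: the median sizes are 7.0 kcal/mol for the shift of a reaction energy and 0.7 kcal/mol for the change of a difference; in eight pairs out of ten the change stays at 1.4 kcal/mol or less; for the 218 pairs that can be ranked at B3LYP/def2-SVP, the ranking at B3LYP-D3(BJ)/def2-SVP is the same in 161, reversed in 1 and too close to call in 56; this pair is one of the pairs counted for the class.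

Looking ahead to the next pair of this class, the difference at B3LYP-D3(BJ)/def2-SVP can be put equal to the one at B3LYP/def2-SVP, a rule that is off by 1.4 kcal/mol or less eight times out of ten; in 161 of the 218 ranked pairs the lower member stays the same; single reaction energies are shifted at least twice as much, 7.0 kcal/mol against 0.7 kcal/mol in the median; whether either level is right in itself, these counts do not say.

For this pair the rule is off by 4.8 kcal/mol, a miss outside the 1.4 kcal/mol that covers eight pairs in ten; the hydrogen member lies lower at B3LYP/def2-SVP, while at B3LYP-D3(BJ)/def2-SVP no lower member can be named.

How often such an estimate holds was counted on some computed cases of the class; for further cases it may hold less often.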